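The forecaster saw the structures, the bonds that change, the level and the medium, and it saw no number of the calculation. The reaction as drawn is `N#Cc1ccc([CH:2]=[N+:3]([O-])[O-])cc1.[CH2:7]=[O:9]>>N#Cc1ccc([C@@H:2]([N+:3](=O)[O-])[CH2:7][O-:9])cc1`. As drawn, from left to right, this step is an addition of a nitronate to an aldehyde, the carbon-carbon step of the Henry reaction. Partner A is `N#Cc1ccc([CH:2]=[N+:3]([O-])[O-])cc1`, which bears C2 and N3, and partner B is `[CH2:7]=[O:9]`, which bears C7 and O9.

Start with what the drawing itself offers. In partner A the ring carries the cyano group opposite C2. C2 bears one hydrogen and is double-bonded to N3, and N3 bears two oxygens, each drawn with a negative charge. In partner B, C7 bears two hydrogens and is double-bonded to O9. Across the arrow, C2-C7 is the new bond. C2-N3 drops to a single bond, and C7-O9 drops to a single bond. N3 ends with one double bond to oxygen, and O9 ends with a negative charge.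

The forecaster thought of C2 as the nucleophilic carbon of a delocalised nitronate. It reasoned that the negative charge would be spread over the nitro oxygens and through conjugation into the ring and the cyano group. It expected that spreading to make the anion comparatively stable, and it judged the anion a moderate nucleophile. It reasoned that part of the barrier would be the cost of pulling charge back onto C2. The forecaster judged that partner B would demand little activation. It argued that no substituent on C7 would shield that carbon or donate into it. It expected the barrier to come mainly from reorganising the nitronate and from pyramidalising both reacting carbons. The forecaster pictured C2-C7 at the transition state as a partial bond that would still be long, and it expected the carbonyl to have begun to bend. The forecaster argued that the two partners would pull in opposite directions, and it concluded that the transition state should be central.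

Now the calculation. The transition state of this step has a single imaginary frequency of 343i cm-1. Bond lengths come next. The finished bond has a C2-C7 distance of 1.62 Å at the product end of the path. The bond under construction at the saddle point has a C2-C7 distance of 1.89 Å at the transition state. The forecast of 2.10 Å for C2-C7 came out 0.21 Å too long.

To say how far the bonds have come, note that the bond orders are of Wiberg's kind, in the IAO basis and the charges are IAO charges, at B3LYP-D3(BJ)/ma-def2-SVP (with p functions on hydrogen). The optimised structure shows a C2-C7 bond order of 0.54 at the transition state, a C2-N3 bond order of 1.07 and a C7-O9 bond order of 1.43. C2-C7 stands at 62% of its change in bond order. As to the look of the transition state, the blind forecast that the transition state would be central does not hold: the saddle point is late.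

The energies come in at this point, and energies are given in enthalpy at ωB97M-V/def2-TZVP//B3LYP-D3(BJ)/ma-def2-SVP (with p functions on hydrogen) in a conductor-like polarizable continuum model of dimethyl sulfoxide, unless something else is named, and a barrier is counted from the separated molecules; the geometries were optimised in that medium too. Which partner feeds electrons to which? The frontier orbitals are the place to start. For partner A the calculation places the HOMO of partner A at -5.3 eV at B3LYP-D3(BJ)/ma-def2-SVP (with p functions on hydrogen) and the LUMO of partner A at -1.8 eV at B3LYP-D3(BJ)/ma-def2-SVP (with p functions on hydrogen). Partner B has the HOMO of partner B at -7.7 eV at B3LYP-D3(BJ)/ma-def2-SVP (with p functions on hydrogen) and the LUMO of partner B at -1.7 eV at B3LYP-D3(BJ)/ma-def2-SVP (with p functions on hydrogen). Set against each other, these orbitals give one clear comparison: the gap from the HOMO of partner A to the LUMO of partner B at B3LYP-D3(BJ)/ma-def2-SVP (with p functions on hydrogen), 3.7 eV, is smaller than the gap from the HOMO of partner B to the LUMO of partner A at B3LYP-D3(BJ)/ma-def2-SVP (with p functions on hydrogen), 5.8 eV. Across the two partners, partner A has given up 0.49 e of charge at the transition state, and partner B has taken up 0.49 e of charge at the transition state. The carbon under attack shows C7 with a charge of 0.16 e at the reactant end of the path and C7 with a charge of 0.08 e at the transition state.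

How much does each molecule pay to reach its shape at the saddle point? The electronic distortion energy of partner B at B3LYP-D3(BJ)/ma-def2-SVP (with p functions on hydrogen) in a conductor-like polarizable continuum model of dimethyl sulfoxide, 13.4 kcal/mol, is larger than that of partner A, 8.9 kcal/mol. At this level, more of the distortion cost falls on partner B than the forecaster's guess of little activation implied. Against that cost stands an electronic interaction energy of -19.5 kcal/mol between the two distorted partners at the transition state at B3LYP-D3(BJ)/ma-def2-SVP (with p functions on hydrogen) in a conductor-like polarizable continuum model of dimethyl sulfoxide.

What remains is the energy of the step itself. The step as a whole comes with a reaction energy of 1.5 kcal/mol in enthalpy between the separate, relaxed molecules of the two sides at ωB97M-V/def2-TZVP//B3LYP-D3(BJ)/ma-def2-SVP (with p functions on hydrogen) in a conductor-like polarizable continuum model of dimethyl sulfoxide. For the height of the step, the calculation has a barrier in electronic energy above the separated molecules at B3LYP-D3(BJ)/ma-def2-SVP (with p functions on hydrogen) in a conductor-like polarizable continuum model of dimethyl sulfoxide that comes to 2.9 kcal/mol. Alongside it stands a barrier in enthalpy above the separated molecules at ωB97M-V/def2-TZVP//B3LYP-D3(BJ)/ma-def2-SVP (with p functions on hydrogen) in a conductor-like polarizable continuum model of dimethyl sulfoxide that comes to 4.5 kcal/mol. The blind forecast of 10.0 kcal/mol for the barrier in enthalpy above the separated molecules at ωB97M-V/def2-TZVP//B3LYP-D3(BJ)/ma-def2-SVP (with p functions on hydrogen) in a conductor-like polarizable continuum model of dimethyl sulfoxide came out 5.5 kcal/mol too high.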